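In the reaction `C[N:8]([CH2:4][CH:6]=[CH2:1])[C:7](OC(F)(F)F)=[CH2:5]>>C/[N:8]=[C:7](/OC(F)(F)F)[CH2:5][CH2:1][CH:6]=[CH2:4]`, the nitrogen N8 carries three carbon groups: a methyl group, an allyl group attached through its methylene carbon C4, and the alkene carbon C7. C7 also bears a trifluoromethoxy group, and its double bond runs to the terminal methylene carbon C5. The three fluorine atoms sit on the carbon attached to that oxygen, two bonds away from C7. The allyl group continues from C4 to the methine carbon C6, whose double bond runs to the terminal methylene carbon C1. Read along the skeleton, the six atoms C5, C7, N8, C4, C6 and C1 form an open chain with a carbon-carbon double bond at each end, and N8-C4 is the middle bond of that chain. C5 and C1 are the two chain ends, and each is an unsubstituted methylene carbon. A bond between them joins the ends of the chain. The right-hand side of the arrow shows that N8-C4 breaks in the same step, so the product is again an open chain. In that product N8 keeps its methyl group and is double-bonded to C7. C7 keeps the trifluoromethoxy group and carries the four-carbon chain C5, C1, C6, C4, which ends in a terminal alkene. One carbon-carbon bond forms and one carbon-nitrogen bond breaks. At the saddle point the reacting atoms form a ring of six atoms, with the shape of a boat. What barrier does this reorganisation of the chain carry?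

No structure was relaxed in a solvent: each number there rests on single points at the gas-phase geometries and is set against the gas phase; energies are electronic, at B3LYP-D3(BJ)/def2-SVP, the barrier counted from the minimum at the reactant end of the path; 0.5 kcal/mol or less counts as about the same. The calculation assigns the step a barrier of 35.4 kcal/mol in the gas phase. For acetonitrile, the conductor-like model lowers the barrier by 0.7 kcal/mol; SMD lowers it by 0.7 kcal/mol. For toluene, the conductor-like model lowers the barrier by 0.4 kcal/mol; SMD lowers it by 0.3 kcal/mol: both count as about the same as in the gas phase. Between the two solvents in the conductor-like model the barrier differs by 0.3 kcal/mol, which counts as about the same. By charge is meant the IAO charge. The labelled atoms are the six chain atoms as drawn, namely C5 and C7 of the alkene on nitrogen, N8 itself, and C4, C6 and C1 of the allyl group; at them C5-C1 forms, N8-C4 breaks, C7-N8 and C4-C6 rise to double bonds, and C5-C7 and C6-C1 drop to single bonds. At the transition state the labelled atoms bear about as much charge, signs aside, as at the reactant end of the path. In every 100 steps computed alike whose labelled atoms bear about as much charge, signs aside, at the transition state, acetonitrile in the conductor-like model lowers the barrier in 51, raises it in 16 and leaves it about the same in 33: this step belongs to the 51 with the lower barrier; in SMD acetonitrile lowers this step's barrier.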